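Student: Which number is "the barrier" of this step, when one saddle point can be quoted in several ways?

Tutor: Begin with the ring in which the bonds change, which you can read off the step as drawn: `Cl[C:7]([C@@H:2](c1ccccc1)[CH2:3][CH:6]=[CH2:5])=[CH2:4]>>Cl/[C:7](=[CH:2]/c1ccccc1)[CH2:4][CH2:5][CH:6]=[CH2:3]`. The reacting atoms form a ring of six atoms, C5, C6, C3, C2, C7 and C4, and at the saddle point that ring is a boat. In the reactant, C7 bears the chlorine atom and a double bond to C4, C2 bears the phenyl group, and C3 links C2 to C6, which is double-bonded to C5. C5-C4 forms and C3-C2 breaks. C6-C3 rises to a double bond, as does C2-C7, while C5-C6 and C7-C4 each drop to a single bond.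

As drawn, from left to right, this step is a Cope rearrangement.

How high is the saddle point, then, and what does each way of quoting it count? What follows is electronic energy at ωB97M-V/def2-TZVP on geometries from B3LYP-D3(BJ)/def2-SVP in the gas phase, with each barrier counted from the reactant at its lowest located minimum, wherever nothing else is named. On that footing the step has a barrier that comes to 43.6 kcal/mol above the reactant at its lowest located minimum, in electronic energy at ωB97M-V/def2-TZVP//B3LYP-D3(BJ)/def2-SVP in the gas phase.

Zero-point energy is the next kind, with a barrier that comes to 42.5 kcal/mol above the reactant at its lowest located minimum, in electronic energy with zero-point energy at ωB97M-V/def2-TZVP//B3LYP-D3(BJ)/def2-SVP in the gas phase. Beside it, going from electronic energy to electronic energy with zero-point energy at B3LYP-D3(BJ)/def2-SVP in the gas phase lowers the barrier, counted from the reactant at its lowest located minimum, by 1.1 kcal/mol. Enthalpy comes next, with a barrier that comes to 42.0 kcal/mol above the reactant at its lowest located minimum, in enthalpy at ωB97M-V/def2-TZVP//B3LYP-D3(BJ)/def2-SVP in the gas phase. Beside that, going from electronic energy to enthalpy at B3LYP-D3(BJ)/def2-SVP in the gas phase lowers the barrier, counted from the reactant at its lowest located minimum, by 1.6 kcal/mol. Free energy brings a barrier that comes to 44.4 kcal/mol above the reactant at its lowest located minimum, in free energy (harmonic, 1 atm) at ωB97M-V/def2-TZVP//B3LYP-D3(BJ)/def2-SVP in the gas phase. Going from electronic energy to free energy (harmonic, 1 atm) at B3LYP-D3(BJ)/def2-SVP in the gas phase moves the barrier, counted from the reactant at its lowest located minimum, by 0.8 kcal/mol: the two values count as about the same. Treating the low modes separately gives a barrier that comes to 43.4 kcal/mol above the reactant at its lowest located minimum, in free energy (low modes after Grimme, 1 atm) at ωB97M-V/def2-TZVP//B3LYP-D3(BJ)/def2-SVP in the gas phase.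

The standard state of a free energy for a dissolved species is the fixed reference concentration at which each species is counted. On that standard state the harmonic treatment gives a barrier that comes to 44.4 kcal/mol above the reactant at its lowest located minimum, in free energy (harmonic, 1 M) at ωB97M-V/def2-TZVP//B3LYP-D3(BJ)/def2-SVP in the gas phase. With the low modes treated separately, the step has a barrier that comes to 43.4 kcal/mol above the reactant at its lowest located minimum, in free energy (low modes after Grimme, 1 M) at ωB97M-V/def2-TZVP//B3LYP-D3(BJ)/def2-SVP in the gas phase.

From where is all this counted? The minimum at the reactant end of the path is a starting point of its own, and from it the calculation has a barrier that comes to 43.3 kcal/mol above the minimum at the reactant end of the path, in electronic energy at ωB97M-V/def2-TZVP//B3LYP-D3(BJ)/def2-SVP in the gas phase.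

Where does the step lead? The path ends with a reaction energy of -2.0 kcal/mol between the minima at the two ends of the path, in electronic energy at ωB97M-V/def2-TZVP//B3LYP-D3(BJ)/def2-SVP in the gas phase. The same path has a reaction energy of -3.9 kcal/mol between the minima at the two ends of the path, in electronic energy at B3LYP-D3(BJ)/def2-SVP in the gas phase.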